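Look first at what sits on the reacting atoms in this step: `CC(=O)[CH:3]=[N+:8]=[N-:5].C[C:4]#[C:9]CO>>CC(=O)[C@@H:3]1[N:8]=[N:5][C:4](C)=[C:9]1CO`. C3 carries an acetyl group and one hydrogen, and it is bonded to N8, with N5 at the end of the chain. The triple bond joins C4, which carries a methyl group, to C9, which carries a hydroxymethyl group. As drawn, from left to right, this step is a 1,3-dipolar cycloaddition of a diazo compound to an alkyne.

What has to change? C3-C9 forms and N5-C4 forms. C3-N8 drops to a single bond, and C9-C4 ends as a double bond. The product holds a ring of five atoms.

What would you guess from these groups alone? The forecaster reasoned that the acetyl group would pull electron density out of the diazo unit and make it a poorer nucleophile at carbon. The forecaster judged the methyl and hydroxymethyl groups to be weakly donating or neutral. It expected neither partner to be strongly polarised toward the other. The forecaster concluded that the step would rest on the intrinsic reactivity of the diazo unit toward an unactivated triple bond. And the energy of reaction? It reasoned that two pi bonds would be traded for two new single bonds, and that the step should run strongly downhill.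

Now you need a convention. Unless something else is named, barriers are counted from the separated molecules and given in electronic energy, in the gas phase, at ωB97M-V/def2-TZVP//B3LYP-D3(BJ)/def2-SVP. The calculation gives this step a barrier of 15.5 kcal/mol at ωB97M-V/def2-TZVP//B3LYP-D3(BJ)/def2-SVP in the gas phase, in electronic energy, above the separated molecules. The blind forecast of 19.0 kcal/mol for the barrier in electronic energy above the separated molecules at ωB97M-V/def2-TZVP//B3LYP-D3(BJ)/def2-SVP in the gas phase was 3.5 kcal/mol too high.

Next, walk through the kinds of energy. Zero-point energy is the energy that the vibrations of a molecule keep even at absolute zero. Counting it, you arrive at a barrier of 17.2 kcal/mol at ωB97M-V/def2-TZVP//B3LYP-D3(BJ)/def2-SVP in the gas phase, in electronic energy with zero-point energy, above the separated molecules. Enthalpy comes next, with a barrier of 16.3 kcal/mol at ωB97M-V/def2-TZVP//B3LYP-D3(BJ)/def2-SVP in the gas phase, in enthalpy, above the separated molecules. And free energy? There the climb comes out as a barrier of 31.6 kcal/mol at ωB97M-V/def2-TZVP//B3LYP-D3(BJ)/def2-SVP in the gas phase, in free energy (harmonic, 1 atm), above the separated molecules. Treat the low modes separately and you have a barrier of 31.4 kcal/mol at ωB97M-V/def2-TZVP//B3LYP-D3(BJ)/def2-SVP in the gas phase, in free energy (low modes after Grimme, 1 atm), above the separated molecules. Turn to the other standard state and you find a barrier of 29.7 kcal/mol at ωB97M-V/def2-TZVP//B3LYP-D3(BJ)/def2-SVP in the gas phase, in free energy (harmonic, 1 M), above the separated molecules. Apply both and you have a barrier of 29.5 kcal/mol at ωB97M-V/def2-TZVP//B3LYP-D3(BJ)/def2-SVP in the gas phase, in free energy (low modes after Grimme, 1 M), above the separated molecules.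

Now keep the geometries as they are. With the saddle point and the minima on both sides kept as optimised at B3LYP-D3(BJ)/def2-SVP, the barrier in electronic energy above the separated molecules in the gas phase comes to 9.1 kcal/mol at B3LYP-D3(BJ)/def2-SVP, 14.8 kcal/mol at B3LYP-D3(BJ)/def2-TZVP, 15.2 kcal/mol at M06-2X/6-311+G(d,p), 8.7 kcal/mol at PBE0-D3(BJ)/def2-SVP and 15.5 kcal/mol at ωB97M-V/def2-TZVP. What does each level do to the number of the geometry's own level? Set against B3LYP-D3(BJ)/def2-SVP, B3LYP-D3(BJ)/def2-TZVP//B3LYP-D3(BJ)/def2-SVP raises the barrier, counted from the separated molecules, by 5.7 kcal/mol; both barriers are in electronic energy in the gas phase. Next, set against B3LYP-D3(BJ)/def2-SVP, M06-2X/6-311+G(d,p)//B3LYP-D3(BJ)/def2-SVP raises the barrier, counted from the separated molecules, by 6.1 kcal/mol; both barriers are in electronic energy in the gas phase. Then, set against B3LYP-D3(BJ)/def2-SVP, PBE0-D3(BJ)/def2-SVP//B3LYP-D3(BJ)/def2-SVP moves the barrier, counted from the separated molecules, by 0.4 kcal/mol: the two values count as about the same; both barriers are in electronic energy in the gas phase.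

And if you surround the molecules with a continuum? Going from the gas phase to a conductor-like polarizable continuum model of acetonitrile at B3LYP-D3(BJ)/def2-SVP, in electronic energy, raises the barrier, counted from the separated molecules, by 4.8 kcal/mol. Also, going from the gas phase to the SMD (solvation model based on density) continuum model of acetonitrile at B3LYP-D3(BJ)/def2-SVP, in electronic energy, raises the barrier, counted from the separated molecules, by 4.2 kcal/mol. Then, going from the gas phase to a conductor-like polarizable continuum model of toluene at B3LYP-D3(BJ)/def2-SVP, in electronic energy, raises the barrier, counted from the separated molecules, by 2.7 kcal/mol. Finally, going from the gas phase to the SMD (solvation model based on density) continuum model of toluene at B3LYP-D3(BJ)/def2-SVP, in electronic energy, raises the barrier, counted from the separated molecules, by 2.3 kcal/mol.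

Where does the step lead? The path shows a reaction energy of -36.5 kcal/mol at B3LYP-D3(BJ)/def2-SVP in the gas phase, in electronic energy, between the minima at the two ends of the path. The path ends with a reaction energy of -43.1 kcal/mol at ωB97M-V/def2-TZVP//B3LYP-D3(BJ)/def2-SVP in the gas phase, in electronic energy, between the minima at the two ends of the path. The step delivers a reaction energy of -52.8 kcal/mol at ωB97M-V/def2-TZVP//B3LYP-D3(BJ)/def2-SVP in the gas phase, in electronic energy, between the separate, relaxed molecules of the two sides. The blind forecast of -42.0 kcal/mol for the reaction energy in electronic energy between the separate, relaxed molecules of the two sides at ωB97M-V/def2-TZVP//B3LYP-D3(BJ)/def2-SVP in the gas phase was 10.8 kcal/mol too high.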